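`Cl[c:9]1nc[cH:8][n:7][n:2]1.COC(C[C:5]#[CH:3])OC`

Which bonds have to be made and broken among C9, C3, C8, C5, N2 and N7? You have the step as drawn: `Cl[c:9]1nc[cH:8][n:7][n:2]1.COC(C[C:5]#[CH:3])OC>>COC(C[c:5]1[cH:8]cn[c:9](Cl)[cH:3]1)OC.[N:7]#[N:2]`. As drawn, from left to right, this step is a Diels-Alder reaction of a triazine or pyridazine with an alkyne in which dinitrogen leaves in the same kinetic step. From the saddle point the path followed at this level leads down to the aromatic ring and dinitrogen and passes the bicyclic adduct's geometry without stopping at a minimum.

What do you start from? One molecule is a triazine, a six-membered ring of three nitrogen and three carbon atoms. Going round it from C9 you meet N2, N7, C8, an unlabelled carbon and an unlabelled nitrogen that is bonded back to C9. C9 carries a chlorine atom, and C8 carries a hydrogen atom. The other molecule is a terminal alkyne, with a triple bond between C3 and C5. C3 carries a hydrogen atom. C5 carries a methylene group, and that methylene group is joined to a carbon bearing two methoxy groups and a hydrogen atom.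

What do you end with? One product is a pyridine, a six-membered ring of one nitrogen and five carbon atoms. In it, C3 stands between C9 and C5, with the chlorine atom on C9 and the methylene chain on C5. The other product is dinitrogen, N7 and N2 joined by a triple bond.

Which bonds are new? C9-C3 forms, joining the chlorine-bearing carbon to the hydrogen-bearing end of the alkyne, and C8-C5 forms at the other end. Which bonds are gone? C9-N2 breaks, and N7-C8 breaks.

Each reaction energy is taken between the separate, relaxed molecules of the two sides; electronic energies in the gas phase are used throughout; the two levels differ in how the energy is computed, not in the structures: the geometries are those of B3LYP-D3(BJ)/def2-SVP. At B3LYP-D3(BJ)/def2-SVP this step's reaction energy is -103.5 kcal/mol; at ωB97M-V/def2-TZVP it is -104.9 kcal/mol: the reaction energy shifts by -1.4 kcal/mol. In this class, with 296 steps counted, the shift has its median at -1.8 kcal/mol; -2.9 kcal/mol to -1.0 kcal/mol holds eight of ten; this step, one of those counted, lies inside that span. For a further step of this class, its reaction energy at B3LYP-D3(BJ)/def2-SVP less 1.8 kcal/mol stands for the one at ωB97M-V/def2-TZVP; 1.1 kcal/mol is the margin, as far as that span reaches from the median; the margin tells how well the one level can stand in for the other in this class, not how accurate either is; the margin, 1.1 kcal/mol, is more than half of the median's 1.8 kcal/mol: the rule tells which way the reaction energy shifts rather than by how much. Applied to this step, the rule turns -103.5 kcal/mol into -105.3 kcal/mol (less 1.8 kcal/mol); the value computed at ωB97M-V/def2-TZVP is -104.9 kcal/mol; the difference, 0.4 kcal/mol, is inside the margin; the rule aside, 1.4 kcal/mol separates the value at B3LYP-D3(BJ)/def2-SVP from the value at ωB97M-V/def2-TZVP.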